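`COC(=O)C[N+:4](=[CH2:2])[O-:7].C[C:8]#[C:9]Br`

Bonds to make, by atom label: C2-C8 and O7-C9, with nothing drawn as breaking, and the drawing to read them from is `COC(=O)C[N+:4](=[CH2:2])[O-:7].C[C:8]#[C:9]Br>>COC(=O)C[N:4]1[CH2:2][C:8](C)=[C:9](Br)[O:7]1`.

The step drawn here, read from left to right, is a 1,3-dipolar cycloaddition of a nitrone to an alkyne.

Left side, two molecules. The nitrone is `[CH2:2]=[N+:4]([O-:7])CC(=O)OC`: C2 is a methylene carbon, double-bonded to N4. N4 carries the formal positive charge and O7 the formal negative one, and the substituent on N4 is a methylene bearing a methyl ester group. The alkyne is `C[C:8]#[C:9]Br`, with C8 and C9 joined by a triple bond; C8 carries a methyl group and C9 a bromine atom.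

Right side, one molecule: `COC(=O)C[N:4]1[CH2:2][C:8](C)=[C:9](Br)[O:7]1`, a ring of five atoms, N4, C2, C8, C9 and O7, with no formal charges anywhere. C2-C8 is a new bond, joining the nitrone's methylene carbon to the methyl-bearing end of the alkyne. O7-C9 is the other new bond, joining the nitrone's oxygen to the bromine-bearing end. C2-N4 drops to a single bond. C8-C9 drops to a double bond, now inside the ring. Note for later: C9 ends up carrying both O7 and the bromine atom, on that double bond.

A single level serves throughout, B3LYP-D3(BJ)/def2-SVP in the gas phase, for geometries and harmonic frequencies too; the class is one in which two molecules become one; both reaction energies are differences between the separate, relaxed molecules of the two sides, product side less reactant side; free energies are for ideal gases at 298.15 K, each species at 1 atm. This step's reaction energy: -56.4 kcal/mol in electronic energy, -39.2 kcal/mol in free energy; the correction is +17.2 kcal/mol. The entropy term alone comes to +14.6 kcal/mol: the product is one molecule where two moved and turned freely, and that motion is now vibration; the remaining +2.6 kcal/mol of the correction comes from zero-point energy and thermal enthalpy. Class aside, over 22,021 computed steps in which two molecules become one, none larger than 28 non-hydrogen atoms, the corrections centre on a median of +18.1 kcal/mol, with four in five between +16.1 kcal/mol and +19.7 kcal/mol; a step of an unknown class can go by this: add 18.1 kcal/mol to its electronic reaction energy, give or take 2.0 kcal/mol. That count is mostly of cycloadditions, though, and a whole class of any kind can lie outside its margin, often at about 15 kcal/mol. The 422 steps counted for this class have their median correction at +16.9 kcal/mol, and four in five of the corrections lie between +15.4 kcal/mol and +18.3 kcal/mol; the step told here stands inside that range. For a further step of the class: add 16.9 kcal/mol to its electronic reaction energy to obtain the one in free energy; margin 1.5 kcal/mol, that range's farthest reach from its median; a margin here is on the correction alone, not on the reaction energy's own accuracy. On this step the coarser rule gives -38.3 kcal/mol against -39.2 kcal/mol computed: 0.9 kcal/mol apart, inside the coarser rule's margin of 2.0 kcal/mol. By the class's rule the estimate is -56.4 kcal/mol plus 16.9 kcal/mol, or -39.5 kcal/mol: a gap of 0.3 kcal/mol to the computed -39.2 kcal/mol, inside that rule's margin of 1.5 kcal/mol; the nearer estimate is the class's.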